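On the left of `O=C[C@@H:4]([O:2][CH:9]=[O:5])[CH2:3]c1ccco1>>[OH:5][CH:9]=[O:2].O=C/[CH:4]=[CH:3]/c1ccco1`, C4 carries the aldehyde group and the formate oxygen O2, and the neighbouring C3 carries the furan ring and H3. The other formate oxygen, O5, is the atom that ends up holding H3. Reading across the arrow, C4-O2 breaks, H3-C3 breaks and H3-O5 forms. In the same step C3-C4 rises to a double bond, O2-C9 rises to a double bond and C9-O5 drops to a single bond. The reacting atoms form a ring of six atoms at the transition state.

As drawn, from left to right, this step is an ester pyrolysis (syn elimination of an acid from a carboxylic or carbonic ester).

The forecaster thought an elimination of this kind intrinsically demanding. It reasoned that two sigma bonds would have to stretch as the ring was forced nearly flat. From the structures one would expect the furan on C3 to help, much as a benzylic position would. The forecaster expected the partial negative character at C3 and the forming double bond to spread into that ring. The aldehyde on C4 should accept electron density as C4-O2 lengthens. The forecaster concluded that the barrier should sit below that of a plain alkyl formate. For the reaction energy, the forecaster assumed that splitting an ester into an acid and an alkene would cost energy. The conjugated product should pay back part of that cost.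

So how high is the climb? For everything below, unless the sentence names something else, read every energy as electronic energy at ωB97M-V/def2-TZVP on geometries from B3LYP-D3(BJ)/def2-SVP in the gas phase and every barrier as measured from the reactant at its lowest located minimum. The calculation places the saddle point at a barrier of 52.2 kcal/mol above the reactant at its lowest located minimum, in electronic energy at ωB97M-V/def2-TZVP//B3LYP-D3(BJ)/def2-SVP in the gas phase. The blind forecast of 38.0 kcal/mol for the barrier in electronic energy above the reactant at its lowest located minimum at ωB97M-V/def2-TZVP//B3LYP-D3(BJ)/def2-SVP in the gas phase turned out 14.2 kcal/mol too low.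

That figure is bare electronic energy, and the other kinds of energy follow from it in turn. Zero-point energy gives a barrier of 47.9 kcal/mol above the reactant at its lowest located minimum, in electronic energy with zero-point energy at ωB97M-V/def2-TZVP//B3LYP-D3(BJ)/def2-SVP in the gas phase. Next comes a barrier of 47.9 kcal/mol above the reactant at its lowest located minimum, in enthalpy at ωB97M-V/def2-TZVP//B3LYP-D3(BJ)/def2-SVP in the gas phase.

The figure that goes into a rate equation comes next, the cost of reaching the saddle point from the reactant with heat and molecular motion counted in. The harmonic treatment gives a barrier of 48.2 kcal/mol above the reactant at its lowest located minimum, in free energy (harmonic, 1 atm) at ωB97M-V/def2-TZVP//B3LYP-D3(BJ)/def2-SVP in the gas phase. As a shift, going from electronic energy to free energy (harmonic, 1 atm) at B3LYP-D3(BJ)/def2-SVP in the gas phase lowers the barrier, counted from the reactant at its lowest located minimum, by 4.0 kcal/mol. Changing the standard state gives a barrier of 48.2 kcal/mol above the reactant at its lowest located minimum, in free energy (harmonic, 1 M) at ωB97M-V/def2-TZVP//B3LYP-D3(BJ)/def2-SVP in the gas phase. Treating the low modes after Grimme gives a barrier of 48.0 kcal/mol above the reactant at its lowest located minimum, in free energy (low modes after Grimme, 1 atm) at ωB97M-V/def2-TZVP//B3LYP-D3(BJ)/def2-SVP in the gas phase. With both changes the figure is a barrier of 48.0 kcal/mol above the reactant at its lowest located minimum, in free energy (low modes after Grimme, 1 M) at ωB97M-V/def2-TZVP//B3LYP-D3(BJ)/def2-SVP in the gas phase.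

The count can also start at the end of the path itself, which gives a barrier of 50.7 kcal/mol above the minimum at the reactant end of the path, in electronic energy at ωB97M-V/def2-TZVP//B3LYP-D3(BJ)/def2-SVP in the gas phase.

Now for where the step leads. The path ends at a reaction energy of 1.7 kcal/mol between the minima at the two ends of the path, in electronic energy at ωB97M-V/def2-TZVP//B3LYP-D3(BJ)/def2-SVP in the gas phase. Its ends also show a reaction energy of -4.3 kcal/mol between the minima at the two ends of the path, in electronic energy at B3LYP-D3(BJ)/def2-SVP in the gas phase. Full separation gives a reaction energy of 9.8 kcal/mol between the separate, relaxed molecules of the two sides, in electronic energy at ωB97M-V/def2-TZVP//B3LYP-D3(BJ)/def2-SVP in the gas phase. The blind forecast of 7.0 kcal/mol for the reaction energy in electronic energy between the separate, relaxed molecules of the two sides at ωB97M-V/def2-TZVP//B3LYP-D3(BJ)/def2-SVP in the gas phase turned out 2.8 kcal/mol too low.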